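In `CCC[C@@H](C)[CH:8]=[O+:2][BH3-:6]>>CCC[C@@H](C)[CH2:8][O:2][BH2:6]`, a boron unit carrying three hydrogens stands on O2, and a branched alkyl group stands on C8.

As drawn, from left to right, this step is a hydride shift from boron to carbon in the Lewis adduct of a borane and a carbonyl compound.

The left-hand molecule is an aldehyde held through its oxygen O2 to borane, drawn with a formal plus charge on O2 and a formal minus charge on B6. C8 is the carbonyl carbon, with one hydrogen of its own and a double bond to O2. The branched group joins C8 through a stereocentre that carries a methyl group and a propyl chain. H6 is one of the three hydrogens on B6.

The right-hand molecule is a neutral alkoxyborane. Its C8 is a methylene carbon with two hydrogens, and its B6 keeps two hydrogens and has no formal charge. The new bond on this side is H6-C8, formed at the carbonyl carbon. B6-H6 is lost. C8-O2 drops to a single bond, and the formal charges on O2 and B6 are gone.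

A single level serves throughout, B3LYP-D3(BJ)/def2-SVP in the gas phase, for geometries and harmonic frequencies too; both reaction energies are differences between the reactant and the product, each at its lowest located minimum, product side less reactant side; in this class one molecule becomes another.

In electronic energy the reaction energy is -36.9 kcal/mol, with zero-point energy -34.4 kcal/mol: this step's correction comes to +2.5 kcal/mol.

Zero-point energy is what vibrations hold even at absolute zero; no molecule is gained or lost here, so the correction reflects stiffer or softer vibrations, not more or fewer of them.

Whatever the class, over 14,077 computed steps in which one molecule becomes another, the largest with 26 non-hydrogen atoms, the corrections have their median at 0.0 kcal/mol; -0.9 kcal/mol to +1.8 kcal/mol holds four in five; for a step whose class is not counted, that gives: the electronic reaction energy as it stands, margin 1.8 kcal/mol.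

Among 253 counted steps of this class the median correction is +2.6 kcal/mol; +2.1 kcal/mol to +2.8 kcal/mol holds four in five; this step's own correction lies inside that range.

The class's rule gives a further step's reaction energy with zero-point energy as its electronic reaction energy plus 2.6 kcal/mol, give or take 0.5 kcal/mol, that range's farthest reach from its median; the margins told here describe the correction's spread, not the reaction energy's accuracy.

Here the rule by the count of molecules leaves -36.9 kcal/mol as it stands, and the calculation gives -34.4 kcal/mol: a gap of 2.5 kcal/mol, outside that rule's margin of 1.8 kcal/mol.

With the class's median instead, -36.9 kcal/mol plus 2.6 kcal/mol makes -34.3 kcal/mol, 0.1 kcal/mol away from the computed -34.4 kcal/mol, inside the class's margin of 0.5 kcal/mol; the nearer estimate is the class's.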